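What do the drawn structures show? In the reactant `[H]/N=[C:2](\N)[N:3](C)/[C:8](N)=[CH:9]\C`, N3 bears three carbon neighbours: C2, a methyl group and C8. C2 carries an imino nitrogen and an amino group besides. C8 carries an amino group and is drawn with a double bond to C9, and C9 bears a hydrogen and a methyl group.

Which bonds change? In the product `[H]/N=[C:2](\N)[CH:9](C)/[C:8](N)=[N:3]/C`, C2 with its two nitrogen groups sits on C9. So C2-C9 forms and N3-C2 breaks. N3-C8 rises to a double bond, and C8-C9 drops to a single bond. The four atoms C2, N3, C8 and C9 make up a ring of four at the saddle point, with C2 placed between N3 and C9.

What would one expect from the structures alone? The forecaster reasoned that a four-membered ring with poor orbital overlap should make the barrier high. It thought that the two nitrogen groups on C2 could take up positive charge as N3-C2 stretches, and that the enamine part would carry the negative charge. The forecaster concluded that this polar arrangement should soften the barrier. It reasoned also that such an arrangement would show a long breaking bond beside a forming bond only partly made, so that N3-C2 should be the further along of the two.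

How long are the two bonds at the saddle point? The calculation gives C2-C9 at 2.22 Å and N3-C2 at 1.50 Å at the transition state. On the forming bond: the forecast of 2.15 Å for C2-C9 was 0.07 Å too short, which counts as a hit. On the breaking bond: the forecast of 1.95 Å for N3-C2 was 0.45 Å too long.

How far has each bond changed? A word on the measures comes in here: the bond orders are of Wiberg's kind, in the IAO basis and the charges are IAO charges, at B3LYP-D3(BJ)/def2-SVP on the data set's geometries. The calculation gives a bond order of 0.32 for C2-C9 at the transition state and a bond order of 0.83 for N3-C2. As shares of the whole change: C2-C9 has made 33% of its change in bond order, and N3-C2 has made 25% of its change in bond order. On the two changing bonds: the blind forecast that N3-C2 would be further along than C2-C9 at the transition state has the numbers leaning against it: they put C2-C9 ahead, though not by enough on every measure for a firm call.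

What of the two bonds in the ring that only change their order? The calculation gives a bond order of 1.44 for N3-C8 at the transition state and a bond order of 1.06 for C8-C9.

Where does the charge sit in the ring? The calculation finds C2 with a charge of 0.33 e, N3 with a charge of -0.12 e and C9 with a charge of -0.42 e.

Which side does the saddle point look like? Here on average the two forming and breaking bonds stand at 29% of their change in bond order, and the transition state is early.

How high is the barrier? On the energies: what follows is electronic energy at B3LYP-D3/TZVP in the gas phase wherever nothing else is named, with each barrier counted from the reactant as the data set optimised it on its own. Bond orders and charges are ours, at B3LYP-D3(BJ)/def2-SVP on the geometries of the RGD1 data set; the energies are that set's own, at B3LYP-D3/TZVP; the set assigned the saddle point to this reaction with a trained classifier, and it reports no path followed from it at a DFT level. For the forward step the calculation gives a barrier in electronic energy at B3LYP-D3/TZVP in the gas phase (above the reactant as the data set optimised it on its own) that comes to 55.4 kcal/mol. On the barrier: the blind forecast of 46.0 kcal/mol for the barrier in electronic energy at B3LYP-D3/TZVP in the gas phase (above the reactant as the data set optimised it on its own) was 9.4 kcal/mol too low.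

How do the two sides compare? The calculation gives a reaction energy in electronic energy at B3LYP-D3/TZVP in the gas phase (between the molecules of the two sides, each as the data set optimised it on its own) that comes to -11.3 kcal/mol. For the way back it gives a reverse barrier in electronic energy at B3LYP-D3/TZVP in the gas phase (above the product as the data set optimised it on its own) that comes to 66.7 kcal/mol.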